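`c1ccc(-[c:3]2o[cH:8][cH:9][cH:7]2)cc1.FC(F)C[CH:4]=[O:5]`

The ring to keep in view has six atoms at the transition state, C3, C7, C9, C8, C4 and O5, and they come from the two molecules of this step: `c1ccc(-[c:3]2o[cH:8][cH:9][cH:7]2)cc1.FC(F)C[CH:4]=[O:5]>>FC(F)C[C@H:4]1[C@H:8]2O[C@:3](c3ccccc3)([CH:7]=[CH:9]2)[O:5]1`. As drawn, from left to right, this step is a hetero-Diels-Alder reaction of a diene with a heterodienophile. The shape at the transition state is exo.

Reading the left side: C3 carries the phenyl group and is bonded to the ring oxygen and to C7, C7 is bonded to C9, C9 to C8, and C8 to that same oxygen. The other molecule is an aldehyde: C4 is double-bonded to O5 and carries the difluoroethyl group. Two bonds form, C8-C4 and C3-O5. Across to the product, C9-C7 rises to a double bond, and C8-C9 drops to a single bond, as do C7-C3 and C4-O5. The old ring oxygen stays, now as a bridge between C3 and C8, and the phenyl group stays on C3.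

The saddle point and the minima on both sides were optimised at B3LYP-D3(BJ)/def2-SVP, and every other level here is a single point on those geometries. Two questions for these structures. How high is the saddle point at its own level? How far does that number differ at the other levels?

Unless something else is named, barriers are counted from the separated molecules and given in electronic energy, in the gas phase, at B3LYP-D3(BJ)/def2-SVP. For the saddle point, the calculation gives a 20.0 kcal/mol barrier above the separated molecules, in electronic energy at B3LYP-D3(BJ)/def2-SVP in the gas phase. The first single point keeps the basis set of the optimisation and comes to a 28.4 kcal/mol barrier above the separated molecules, in electronic energy at B3LYP/def2-SVP//B3LYP-D3(BJ)/def2-SVP in the gas phase. The second single point changes functional and basis set alike and comes to a 24.1 kcal/mol barrier above the separated molecules, in electronic energy at M06-2X/def2-TZVP//B3LYP-D3(BJ)/def2-SVP in the gas phase.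

Now the reaction energies, in the same order of levels. The geometry's own level comes first, with a reaction energy of 5.8 kcal/mol between the separate, relaxed molecules of the two sides, in electronic energy at B3LYP-D3(BJ)/def2-SVP in the gas phase. The first single point has a reaction energy of 13.7 kcal/mol between the separate, relaxed molecules of the two sides, in electronic energy at B3LYP/def2-SVP//B3LYP-D3(BJ)/def2-SVP in the gas phase. The second single point has a reaction energy of 3.3 kcal/mol between the separate, relaxed molecules of the two sides, in electronic energy at M06-2X/def2-TZVP//B3LYP-D3(BJ)/def2-SVP in the gas phase.

Last, the shifts of the barrier against the geometry's own level, taken in that same order. From B3LYP-D3(BJ)/def2-SVP to B3LYP/def2-SVP//B3LYP-D3(BJ)/def2-SVP the barrier, counted from the separated molecules, rises by 8.4 kcal/mol; both barriers are in electronic energy in the gas phase. For the second single point, from B3LYP-D3(BJ)/def2-SVP to M06-2X/def2-TZVP//B3LYP-D3(BJ)/def2-SVP the barrier, counted from the separated molecules, rises by 4.1 kcal/mol; both barriers are in electronic energy in the gas phase.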